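At first sight the forecaster pictured a dipole with an acetyl group on one carbon end and an alkene carrying no activating group. The step under discussion is drawn as `C/[N+:6]([CH2-:7])=[CH:1]/[C:2](C)=[O:3].C[C:4](CO)=[CH2:5]>>C[N:6]1[CH2:7][CH2:5][C@@:4](C)(CO)[C@H:1]1[C:2](C)=[O:3]`. As drawn, from left to right, this step is a 1,3-dipolar cycloaddition of an azomethine ylide to an alkene. In the labelled structures, partner A is `[CH2-:7]/[N+:6](C)=[CH:1]\[C:2](C)=[O:3]`, which bears C1, C2, O3, N6 and C7, and partner B is `[CH2:5]=[C:4](C)CO`, which bears C4 and C5. C1 carries the acetyl group and is joined to N6 by the drawn double bond. N6 carries a methyl group, and C7 is the methylene end with the formal negative charge. On the other molecule, C4 carries a methyl and a hydroxymethyl group, and C5 is the terminal methylene carbon. The bonds to form are C1-C4 and C7-C5, while C4-C5 and C1-N6 drop to single bonds. The product is drawn with a five-membered ring containing one nitrogen, and the acetyl and hydroxymethyl groups stand on neighbouring ring carbons.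

The forecaster thought of the dipole as an electron-rich component. It assumed that the acetyl group would lower the highest occupied orbital somewhat. The forecaster reasoned that this group would also polarise that orbital, and that C7 should be the more nucleophilic end. The alkene was thought to be a plain olefin, so the frontier-orbital match was expected to be weak. The forecaster argued that the barrier should stand above that of an activated alkene. For the two new bonds, the forecaster expected C7-C5 to be the shorter and the better developed, since it would join the better nucleophile to an open terminal carbon. C1-C4 was expected to stay longer, since it would join a poorer donor carbon to a fully substituted one. The forecaster concluded that the transition state should be central, neither early nor product-like, since the partners would be weakly matched and the alkene would lack activation.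

The saddle point under discussion has the endo shape, with methyl as the reference group on the alkene, and the acetyl carbonyl group is s-cis to the C1-N6 double bond. How far apart do the reacting carbons stand there? The optimised structure has a C1-C4 distance of 2.81 Å at the transition state. The forecast of 2.45 Å for C1-C4 was 0.36 Å too short. The other new bond stands at a C7-C5 distance of 2.04 Å. The forecast of 2.20 Å for C7-C5 was 0.16 Å too long. As a yardstick, the path ends with a C1-C4 distance of 1.57 Å at the product end of the path and a C7-C5 distance of 1.54 Å.

How far have the two new bonds come at that point? For this question and for the charges, charges are IAO charges and bond orders are Wiberg bond orders in the IAO basis, at B3LYP-D3(BJ)/def2-SVP. The saddle point carries C1-C4 with a bond order of 0.16 at the transition state and C7-C5 with a bond order of 0.47. C1-C4 has covered 17% of the way to its product bond order, and C7-C5 has covered 46% of the way to its product bond order. The two forming bonds have made 31% of their change in bond order on average. The same structure has a synchronicity of 0.53 at the transition state. The blind forecast that the transition state would be central does not hold: the saddle point is early. Along the path C1-C4 lags behind C7-C5, and along the path the bonds change in one stage.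

What of the bonds already present in the two molecules? In the alkene unit the saddle point has C4-C5 with a bond order of 1.49 at the transition state. Within partner A stand C7-N6 with a bond order of 1.30, C1-C2 with a bond order of 1.27 and C2-O3 with a bond order of 1.53.

Where does the charge sit? The two molecules carry a net charge of -0.01 e on partner A at the transition state and a net charge of 0.01 e on partner B at the transition state. On the alkene carbons, the path opens with a charge of 0.02 e on C4 at the reactant end of the path, and the saddle point has a charge of 0.03 e on C4 at the transition state. For the terminal carbon the pair is a charge of -0.33 e on C5 at the reactant end of the path and then a charge of -0.30 e on C5 at the transition state.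

The frontier orbitals come next. Partner A has the HOMO of partner A at -5.2 eV at B3LYP-D3(BJ)/def2-SVP and the LUMO of partner A at -1.3 eV at B3LYP-D3(BJ)/def2-SVP. Partner B has the HOMO of partner B at -6.9 eV at B3LYP-D3(BJ)/def2-SVP and the LUMO of partner B at 0.3 eV at B3LYP-D3(BJ)/def2-SVP. The gap from the HOMO of partner A to the LUMO of partner B at B3LYP-D3(BJ)/def2-SVP, 5.5 eV, and the gap from the HOMO of partner B to the LUMO of partner A at B3LYP-D3(BJ)/def2-SVP, 5.6 eV, are about the same.

The energies remain. What follows is electronic energy at ωB97M-V/def2-TZVP on geometries from B3LYP-D3(BJ)/def2-SVP in the gas phase, with each barrier counted from the separated molecules, wherever nothing else is named. Over the whole step the calculation arrives at a reaction energy of -58.0 kcal/mol at ωB97M-V/def2-TZVP//B3LYP-D3(BJ)/def2-SVP in the gas phase, in electronic energy, between the separate, relaxed molecules of the two sides. What does it cost to bring the two molecules into their saddle-point shapes, and what do they receive from one another there? The electronic distortion energy of partner B at B3LYP-D3(BJ)/def2-SVP in the gas phase, 10.4 kcal/mol, is smaller than that of partner A, 12.2 kcal/mol. Against this stands an electronic interaction energy of -26.5 kcal/mol between the two distorted partners at the transition state at B3LYP-D3(BJ)/def2-SVP in the gas phase. How high, then, is the barrier itself? On the geometries optimised at B3LYP-D3(BJ)/def2-SVP, the saddle point's and those of the minima on both sides, the barrier in electronic energy above the separated molecules in the gas phase comes to 6.4 kcal/mol at B3LYP/6-31G(d), 3.7 kcal/mol at ωB97X-D/def2-TZVP and 3.6 kcal/mol at ωB97M-V/def2-TZVP. The blind forecast of 13.5 kcal/mol for the barrier in electronic energy above the separated molecules at ωB97M-V/def2-TZVP//B3LYP-D3(BJ)/def2-SVP in the gas phase was 9.9 kcal/mol too high.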